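Start with what you can see in the drawing, and take this molecule: `CC(C)(C)[C:7]1=[CH:3][CH:5]=[CH:2][C@:8]1(C)[CH:6]=O`. It has a ring of five carbons with two double bonds in it. What sits on the one ring carbon outside those double bonds? That carbon is C8, and it carries a methyl group and a formyl group, whose carbon is C6. What sits next door? C8 has two ring neighbours: C7 bears a tert-butyl group, and C2 bears only a hydrogen.

Now the fork. The formyl group can leave C8 for either neighbour, and each choice is a path of its own. On the shift onto the substituted carbon, drawn as `CC(C)(C)[C:7]1=[CH:3][CH:5]=[CH:2][C@:8]1(C)[CH:6]=O>>CC(C)(C)[C@@:7]1([CH:6]=O)[CH:3]=[CH:5][CH:2]=[C:8]1C`, C6-C8 breaks and C6-C7 forms. On the shift away from the group, drawn as `CC(C)(C)[C:7]1=[CH:3][CH:5]=[CH:2][C@@:8]1(C)[CH:6]=O>>CC(C)(C)[C:7]1=[C:8](C)[C@H:2]([CH:6]=O)[CH:5]=[CH:3]1`, C6-C8 breaks as well and C6-C2 forms. The reactants drawn for these paths are mirror images, but either enantiomer can take either path. In the first product, C7 holds both the tert-butyl group and the formyl group. In the second, C2 holds the formyl group and a hydrogen.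

What would you say from the structures alone? The forecaster reasoned that the formyl group would settle over hydrogen-bearing C2 with little resistance. The forecaster argued that C7 would have to pyramidalize while it carries the tert-butyl group. It reasoned that this group would resist the bending and that the methyl group on C8 would get in the way. The forecaster expected that the shift away from the group would have the lower barrier. It guessed a figure for the gap as well.

What follows is electronic energy at ωB97M-V/def2-TZVP on geometries from B3LYP-D3(BJ)/def2-SVP in the gas phase, with each barrier counted from the reactant at its lowest located minimum, wherever nothing else is named. The blind forecast that the shift away from the group path would have the lower barrier holds: the barrier in electronic energy above the reactant at its lowest located minimum at ωB97M-V/def2-TZVP//B3LYP-D3(BJ)/def2-SVP in the gas phase on the shift onto the substituted carbon path, 16.3 kcal/mol, is higher than that on the shift away from the group path, 15.2 kcal/mol. On the size of the gap, the blind forecast of 3.0 kcal/mol for the gap by which the shift away from the group path would lie below the other, both barriers taken in electronic energy above the reactant at its lowest located minimum at ωB97M-V/def2-TZVP//B3LYP-D3(BJ)/def2-SVP in the gas phase, came out 1.9 kcal/mol too large, which counts as a hit.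

How far have the bonds moved at each saddle point? By bond order is meant the Wiberg bond order in the IAO basis, by charge the IAO charge, at B3LYP-D3(BJ)/def2-SVP. Take the new bond on each path. C6-C7 has covered 46% of the way to its product bond order at the transition state of the shift onto the substituted carbon path. C6-C2 has covered 49% of the way to its product bond order at the transition state of the shift away from the group path, and at the transition state of the shift away from the group path, C6-C8 and C6-C2 are about equally far along. Where along each path does the saddle point stand? The transition state is central in both paths. What of C6-C8 itself, common to both paths? The two paths are about the same in the share of its change in bond order that C6-C8 has made, the charge on C6 and the charge on C8, all at the transition state.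

And the carbon that receives the formyl group, what charge does it carry at each saddle point? The calculation shows 0.00 e on C7 at the transition state of the shift onto the substituted carbon path, beside -0.15 e on C2 at the transition state of the shift away from the group path.

Now put the two paths side by side: the shift away from the group path is favoured over the shift onto the substituted carbon path, of the paths computed, and the barrier in electronic energy above the reactant at its lowest located minimum at ωB97M-V/def2-TZVP//B3LYP-D3(BJ)/def2-SVP in the gas phase of the shift away from the group path lies 1.1 kcal/mol below that of the shift onto the substituted carbon path. Where do the products stand? The reaction energy in electronic energy between the reactant and the product, each at its lowest located minimum at ωB97M-V/def2-TZVP//B3LYP-D3(BJ)/def2-SVP in the gas phase on the shift onto the substituted carbon path, 1.5 kcal/mol, and that on the shift away from the group path, 1.1 kcal/mol, are about the same. One more pair of barriers is worth your eye: the barrier in electronic energy above the reactant at its lowest located minimum at B3LYP-D3(BJ)/def2-SVP in the gas phase on the shift onto the substituted carbon path, 15.5 kcal/mol, is higher than that on the shift away from the group path, 14.4 kcal/mol.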